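The bonds to make and break carry their atom labels in `[CH2:5]=[O+:2][O-:4].COC(=O)[C:7](OC(C)=O)=[CH2:1]>>COC(=O)[C@@:7]1(OC(C)=O)[O:4][O:2][CH2:5][CH2:1]1`. The step drawn here, read from left to right, is a 1,3-dipolar cycloaddition of a carbonyl oxide to an alkene. Two bonds form: C5-C1 joins the two molecules at their carbon ends, and O4-C7 joins the end oxygen of one to the substituted alkene carbon of the other. C5-O2 drops to a single bond, and C1-C7 drops to a single bond. On the left, the carbonyl oxide is formaldehyde oxide: C5 is a methylene end with two hydrogens, double-bonded to the middle oxygen O2, which carries the formal positive charge, while the end oxygen O4 carries the formal negative charge. Its partner is an acrylate ester: C1 is a methylene end with two hydrogens, and C7 has no hydrogen and bears a methyl ester group and an acetoxy group. On the right stands one neutral molecule with a saturated ring of five atoms, made up of the adjacent oxygens O2 and O4 and the carbons C1, C5 and C7. C1 and C5 are now neighbouring methylene groups in that ring. C7 bears O4, C1, the methyl ester group and the acetoxy group, and the product is drawn with one configuration at C7. The energies are electronic, in the gas phase; both levels are run on one set of geometries, from B3LYP-D3(BJ)/def2-SVP; by reaction energy is meant the difference between the separate, relaxed molecules of the two sides. This step's reaction energy reads -70.0 kcal/mol at B3LYP-D3(BJ)/def2-SVP and -74.3 kcal/mol at ωB97M-V/def2-TZVP; that is a shift of -4.3 kcal/mol. Within the class, over 241 counted steps, the same change of level shifts the reaction energy by -4.2 kcal/mol in the median, by -5.1 kcal/mol to -3.0 kcal/mol in eight of ten; among those counted, this step lies inside that span. As to a further step of the class, take 4.2 kcal/mol off its reaction energy at B3LYP-D3(BJ)/def2-SVP to estimate the one at ωB97M-V/def2-TZVP; the margin is 1.2 kcal/mol, as far as that span reaches from the median; the margin is on the shift between the two levels alone, not on how accurate either level is. This step by the rule: -70.0 kcal/mol less 4.2 kcal/mol comes to -74.2 kcal/mol; the value computed at ωB97M-V/def2-TZVP is -74.3 kcal/mol, a gap of 0.1 kcal/mol, inside the margin.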